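Here is the step as drawn: `COC(=O)[C:7]#[N+:8][O-:1].COC[CH:3]=[S:9]>>COC[C@@H:3]1[O:1][N:8]=[C:7](C(=O)OC)[S:9]1`. I start with the groups on the reacting atoms. C7 carries the ester group and is triply bonded to N8. N8 has a formal positive charge and bears O1, which has a formal negative charge. C3 carries a hydrogen and a methoxymethyl group, and it is double-bonded to S9.

As drawn, from left to right, this step is a 1,3-dipolar cycloaddition of a nitrile oxide to a thiocarbonyl group.

Partner A is `COC(=O)[C:7]#[N+:8][O-:1]`, which bears O1, C7 and N8, and partner B is `COC[CH:3]=[S:9]`, which bears C3 and S9. Two bonds form: C7-S9 and O1-C3. O1, N8, C7, S9 and C3 then make up a ring of five atoms. S9-C3 drops to a single bond. In the drawing, C7-N8 is triple on the left and double on the right.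

I go to the saddle point now. How long are the two new contacts there? The optimised structure has 2.45 Å for C7-S9 and 2.44 Å for O1-C3 at the transition state. I turn to the bonding next: charges are IAO charges and bond orders are Wiberg bond orders in the IAO basis, at B3LYP-D3(BJ)/def2-SVP. How far has each new bond come? I read C7-S9 with a bond order of 0.26 at the transition state and O1-C3 with a bond order of 0.19. On average the two forming bonds stand at 22% of their change in bond order. I place the structure on the path: the saddle point is early. I also settle the shape of the path: along the path the bonds change in one stage.

Which orbital pairing brings the partners together? The gap from the HOMO of partner B to the LUMO of partner A at B3LYP-D3(BJ)/def2-SVP, 4.3 eV, is smaller than the gap from the HOMO of partner A to the LUMO of partner B at B3LYP-D3(BJ)/def2-SVP, 5.3 eV.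

I move on to energies, and I fix the convention: unless something else is named, barriers are counted from the separated molecules and given in electronic energy, in the gas phase, at ωB97M-V/def2-TZVP//B3LYP-D3(BJ)/def2-SVP. What does it cost to bend each partner into shape? The electronic distortion energy of partner B at B3LYP-D3(BJ)/def2-SVP in the gas phase, 2.2 kcal/mol, is smaller than that of partner A, 10.9 kcal/mol. How strongly do the bent partners interact? The calculation has an electronic interaction energy of -13.7 kcal/mol between the two distorted partners at the transition state at B3LYP-D3(BJ)/def2-SVP in the gas phase.

How high is the barrier? The climb comes out as a 3.2 kcal/mol barrier in electronic energy above the separated molecules at ωB97M-V/def2-TZVP//B3LYP-D3(BJ)/def2-SVP in the gas phase. Where does the step end? I finish with a reaction energy that comes to -51.9 kcal/mol in electronic energy between the separate, relaxed molecules of the two sides at ωB97M-V/def2-TZVP//B3LYP-D3(BJ)/def2-SVP in the gas phase.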